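Start with the drawing, and read it with me: `C[Si](C)(C)[C@:8]12[CH:1]=[CH:9][C@H:6]([O:3][C:10]1=O)[C:11](Br)=[CH:4]2>>C[Si](C)(C)[c:8]1[cH:1][cH:9][cH:6][c:11](Br)[cH:4]1.O=[C:10]=[O:3]`. What sits on the reacting atoms? C8 carries the trimethylsilyl group, and it is bonded to C1, to C4 and to the carbonyl carbon C10. C6 carries a hydrogen and the ring oxygen O3. Its neighbour C11 carries the bromine. And what ties C6 to C8 across the six-membered carbon ring? A bridge of two atoms, O3 and C10, where C10 also holds the carbonyl oxygen. Now compare the two sides. Which bonds have to go? You can read them off: C8-C10 breaks, and C6-O3 breaks. The bridge leaves as one molecule, `O=[C:10]=[O:3]`, and O3-C10 rises to a double bond. The remainder is `C[Si](C)(C)[c:8]1[cH:1][cH:9][cH:6][c:11](Br)[cH:4]1`, with the trimethylsilyl group and the bromine on a ring of six carbons, and C4 stands between the two carbons that bear them. As drawn, from left to right, this step is a retro-Diels-Alder loss of carbon dioxide from the bicyclic adduct of a 2-pyrone and an alkyne.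

So what is open? How high is the saddle point of this step? From which point do you count it? And what becomes of the number when you change the method, or surround the molecule with a continuum? Keep in mind that all of these questions concern one and the same saddle point.

Before any energy, fix the convention: the level is ωB97M-V/def2-TZVP//B3LYP-D3(BJ)/def2-SVP in the gas phase and the energies are given in electronic energy, unless something else is named; a barrier is counted from the reactant at its lowest located minimum. For this step the calculation arrives at a barrier of 19.8 kcal/mol in electronic energy above the reactant at its lowest located minimum at ωB97M-V/def2-TZVP//B3LYP-D3(BJ)/def2-SVP in the gas phase.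

Where else can the count start? Take the minimum at the reactant end of the path as your zero, and you have a barrier of 19.8 kcal/mol in electronic energy above the minimum at the reactant end of the path at ωB97M-V/def2-TZVP//B3LYP-D3(BJ)/def2-SVP in the gas phase.

Now keep the geometries and change the level. What happens to the number? With the saddle point and the minima on both sides kept as optimised at B3LYP-D3(BJ)/def2-SVP, the barrier in electronic energy above the reactant at its lowest located minimum in the gas phase comes to 15.0 kcal/mol at B3LYP-D3(BJ)/def2-SVP, 13.5 kcal/mol at B3LYP-D3(BJ)/def2-TZVP, 17.6 kcal/mol at PBE0-D3(BJ)/def2-TZVP, 20.3 kcal/mol at ωB97X-D/def2-SVP and 19.8 kcal/mol at ωB97M-V/def2-TZVP.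

Take the shifts one at a time, each against the level on which the geometries were optimised. Going from B3LYP-D3(BJ)/def2-SVP to B3LYP-D3(BJ)/def2-TZVP//B3LYP-D3(BJ)/def2-SVP, in electronic energy in the gas phase, lowers the barrier, counted from the reactant at its lowest located minimum, by 1.5 kcal/mol. A change in the other direction comes next: going from B3LYP-D3(BJ)/def2-SVP to PBE0-D3(BJ)/def2-TZVP//B3LYP-D3(BJ)/def2-SVP, in electronic energy in the gas phase, raises the barrier, counted from the reactant at its lowest located minimum, by 2.6 kcal/mol. The third comparison runs the same way: going from B3LYP-D3(BJ)/def2-SVP to ωB97X-D/def2-SVP//B3LYP-D3(BJ)/def2-SVP, in electronic energy in the gas phase, raises the barrier, counted from the reactant at its lowest located minimum, by 5.3 kcal/mol.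

Last, the surroundings. What does a continuum around the molecule do to the barrier? You have two solvents here, each with two models. Take the first solvent: going from the gas phase to a conductor-like polarizable continuum model of acetonitrile at B3LYP-D3(BJ)/def2-SVP, in electronic energy, moves the barrier, counted from the reactant at its lowest located minimum, by 0.6 kcal/mol, which counts as about the same, and going from the gas phase to the SMD (solvation model based on density) continuum model of acetonitrile at B3LYP-D3(BJ)/def2-SVP, in electronic energy, moves the barrier, counted from the reactant at its lowest located minimum, by 0.6 kcal/mol, which counts as about the same. Then take the second: going from the gas phase to a conductor-like polarizable continuum model of toluene at B3LYP-D3(BJ)/def2-SVP, in electronic energy, moves the barrier, counted from the reactant at its lowest located minimum, by 0.3 kcal/mol, which counts as about the same, and going from the gas phase to the SMD (solvation model based on density) continuum model of toluene at B3LYP-D3(BJ)/def2-SVP, in electronic energy, moves the barrier, counted from the reactant at its lowest located minimum, by 0.3 kcal/mol, which counts as about the same.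

Where does the step lead? The step shows a -54.3 kcal/mol reaction energy in electronic energy between the minima at the two ends of the path at B3LYP-D3(BJ)/def2-SVP in the gas phase. It also shows a -48.7 kcal/mol reaction energy in electronic energy between the minima at the two ends of the path at ωB97M-V/def2-TZVP//B3LYP-D3(BJ)/def2-SVP in the gas phase.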